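`FC(F)(F)[C:7]#[N+:9][O-:5].c1coc([CH:8]=[O:1])n1`

Five atoms make up the ring in which the bonds change: C7, N9 and O5 on one side, C8 and O1 on the other. The reaction as drawn is `FC(F)(F)[C:7]#[N+:9][O-:5].c1coc([CH:8]=[O:1])n1>>FC(F)(F)[C:7]1=[N:9][O:5][C@@H:8](c2ncco2)[O:1]1`. The step drawn here, read from left to right, is a 1,3-dipolar cycloaddition of a nitrile oxide to a carbonyl group. Partner A is `[O-:5][N+:9]#[C:7]C(F)(F)F`, which bears O5, C7 and N9, and partner B is `[O:1]=[CH:8]c1ncco1`, which bears O1 and C8.

Reading the structures, two bonds have to form, C7-O1 and O5-C8, and the ring closes through them. The trifluoromethyl group sits on C7. C8 is the aldehyde carbon, with its hydrogen and the oxazole ring. The carbon-oxygen double bond O1-C8 drops to a single bond. The triple bond C7-N9 of the drawing ends as a double bond in the product.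

That leaves plain questions for anyone planning this reaction. How close do the reacting ends get at the saddle point? How far has each bond come there? Does charge pass from one molecule to the other? And how high is the climb?

At the saddle point the optimised structure has C7-O1 at 1.87 Å and O5-C8 at 2.32 Å at the transition state. The product end of the path has a C7-O1 distance of 1.35 Å at the product end of the path and an O5-C8 distance of 1.44 Å.

Now the bonds themselves. Bond orders are Wiberg bond orders in the IAO basis and charges are IAO charges, at B3LYP-D3(BJ)/def2-SVP. The calculation finds C7-O1 with a bond order of 0.37 at the transition state and O5-C8 with a bond order of 0.23. In the same structure the bonds already present show C7-N9 with a bond order of 2.09, O1-C8 with a bond order of 1.55 and O5-N9 with a bond order of 1.38. C7-O1 stands at 35% of its change in bond order, and O5-C8 stands at 24% of its change in bond order. On average the two forming bonds stand at 29% of their change in bond order, with a synchronicity of 0.82 at the transition state. The saddle point is early, and along the path the bonds change in one stage.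

As for charge passing across, the two molecules in the saddle point structure carry a net charge of 0.01 e on partner A at the transition state and a net charge of -0.01 e on partner B at the transition state.

That leaves the energy. What follows is electronic energy at ωB97M-V/def2-TZVP on geometries from B3LYP-D3(BJ)/def2-SVP in the gas phase wherever nothing else is named, with each barrier counted from the separated molecules. The climb to the saddle point comes out as a 14.4 kcal/mol barrier in electronic energy above the separated molecules at ωB97M-V/def2-TZVP//B3LYP-D3(BJ)/def2-SVP in the gas phase. The step ends with a reaction energy of -40.2 kcal/mol in electronic energy between the separate, relaxed molecules of the two sides at ωB97M-V/def2-TZVP//B3LYP-D3(BJ)/def2-SVP in the gas phase.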